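You are looking at an imidazole joined by a single bond to a fused pair of rings, a pyridine sharing an edge with a pyrrole.

`c1[cH:9][c:12](-[c:11]2[nH:4]c([n:10][c:2]2-[c:6]2[cH:7]cc(F)cc2)CCO)[c:1]2[cH:5]c(-c3ccccc3)[nH]c2n1`

A hydroxyethyl chain sits on the imidazole carbon between its two nitrogens, and a fluorophenyl ring sits on C2 of the same ring. A phenyl ring sits on the pyrrole, beside its nitrogen. What kind of motion are you watching? No bond forms or breaks: this is a turn around the bond that joins two aromatic rings, through the flat form. The bond in question is C11-C12, from imidazole carbon C11 to pyridine carbon C12. What flanks it? Around C11-C12, C1 belongs to a fused ring, C9 bears a hydrogen, C2 bears an aryl ring and N4 bears a hydrogen. Which neighbours meet on the way? Going through the plane brings C2 past C9 and N4 past C1. OrbMol v2 (a neural network potential) yielded both energies and geometries. Before it ran, a forecaster saw the drawing and the motion alone.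

The forecaster judged both rings crowded beside the moving bond, taking H5 on the pyrrole as a peri hydrogen, as in an arylnaphthalene. The start, the forecaster reasoned, had to be strongly twisted: the splayed substituents of a five-membered ring eased the contacts only a little, and some conjugation between the electron-rich imidazole and the electron-poor pyridine merely pulled the angle below perpendicular. In the flat form the forecaster saw two clashes at once, H4 against H5 and the ipso carbon C6 against H9. The fluorophenyl ring, the forecaster thought, could turn to present its face to H9 while the bonds bent in-plane, which softened that second clash. The contact of H4 with H5 looked like the hard one, though a hydrogen on nitrogen seemed less demanding than a carbon substituent. Regained conjugation promised little repayment, the hydroxyethyl chain was set aside as a spectator, and the forecaster settled on a moderate barrier.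

What did the calculation find? The measure is gas-phase electronic energy, from the first minimum. The passage crosses a saddle point 4.5 kcal/mol above the start. The path began from one starting conformer. The guess of 11.0 kcal/mol for the barrier came out 6.5 kcal/mol too high. And the twist? In the form it leaves the angle between the two ring planes is about 40°, at the transition state 4°, in the form it reaches about 40°. The guess for the twist at the start, 58°, lay about 18° too wide. What about the bond itself? C11-C12 keeps the value 1.46 Å from start to end. The dihedral angle C2-C11-C12-C1 is 174° at the transition state. Where do the atoms meet? Where C2 passes C9, C7···H9 closes to 2.50 Å at the saddle. On the edge where N4 faces C1, the closest contact at the transition state is H4···H5 at 1.83 Å. In the form it leaves the angle C11-C12-C1 is 121°, at the transition state 123°, in the form it reaches 122°. C2-C6 turns as well on the way. The potential stands in for ωB97M-V in def2-TZVPD. The end minus the start is 0.3 kcal/mol, too little to call one the lower. Only this passage was computed, not the one that brings C2 past C1.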